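Notes to self on this step. Start at the reactant end of the path, before any bond has started to change, and keep the whole step in view: `CC[C@@:9]1(c2ccccc2Cl)[CH2:6][C:4](=O)[O:8]1>>CC[C:9](c1ccccc1Cl)=[O:8].O=[C:4]=[CH2:6]`. The reactant is `CC[C@@:9]1(c2ccccc2Cl)[CH2:6][C:4](=O)[O:8]1`, and the products are the ketone `CC[C:9](c1ccccc1Cl)=[O:8]` and the ketene `O=[C:4]=[CH2:6]`. As drawn, from left to right, this step is a [2+2] cycloreversion of a beta-lactone to a ketene and a carbonyl compound.

Walk round the reactant ring, which has four atoms and is the lactone ring. C9 is bonded to C6, C6 to C4, C4 to O8, and O8 back to C9, all four by single bonds. C4 also carries a carbonyl oxygen outside the ring, an atom without a label, and with O8 beside it C4 is the carbon of the ester group. C6 is a plain methylene: two hydrogens and its two ring neighbours, C9 and C4. C9 is the substituted ring carbon. Besides C6 and O8 it bears an ethyl group and an ortho-chlorophenyl group, has no hydrogen, and is the one stereocentre as drawn. The chlorine stands on the benzene ring carbon next to the one bonded to C9.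

Now read the two sides against each other, atom by atom. Two ring bonds break, C6-C9 and O8-C4, and they lie on opposite sides of the ring. The other two ring bonds stay. C6-C4 rises to a double bond in the ketene, and C9-O8 rises to a double bond in the ketone. So the ring comes apart into two pairs of atoms. C9 and O8 leave as the carbonyl group of the ketone; O8, the ring oxygen on the reactant side, is the carbonyl oxygen on the product side. C9 keeps the ethyl group and the ortho-chlorophenyl group, and it has three neighbours in the ketone. C6 and C4 leave as the ketene. C6 keeps its two hydrogens and is the methylene end; C4 keeps its carbonyl oxygen and stands in the middle, double-bonded to C6 and to that oxygen. The stereocentre of the reactant is absent from both products. The ethyl chain and the benzene ring with its chlorine ride along: none of their bonds changes in this step. One molecule stands at this end of the path, and two stand at the other, the ketone and the ketene.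

At B3LYP-D3(BJ)/def2-SVP in the gas phase: electronic energies, counted from the minimum at the reactant end of the path; a bond's progress is the share made of its change in Wiberg bond order between the path's two ends. 51.0 kcal/mol is the barrier, +26.0 kcal/mol the reaction energy. The saddle point in numbers: C6-C9 2.41 Å (bond order 0.29) and O8-C4 1.62 Å (bond order 0.60). 56%: so far, on the mean, the two breaking bonds have come at the saddle point; over 143 steps of the class, computed alike, the median is 62%, and the middle eight tenths run from 55% to 68%: this step lies at the lower edge of that span, within a point of its end. Of these steps the half with a reaction energy of +25.4 kcal/mol or under has its saddle points at a median of 57%, the other half at 65%: in this class the bonds have come less far at the saddle points of the less uphill steps; this step is of the more uphill half. Taken class by class, 87 classes computed alike: the classes' saddle points lie at a median of 27% in the third with the most downhill median reaction energies (-107.9 kcal/mol to -31.5 kcal/mol), 39% in the middle third, 51% in the third at the uphill end (-9.5 kcal/mol to +39.7 kcal/mol); this step's class, at +25.4 kcal/mol, belongs to the last third; for related steps textbooks know this direction, the more downhill the earlier the saddle point, as the Hammond postulate. On a next step of this step's class allow for 7 points to either side of the class's median: eight of ten or more of its steps lie within that; less far the less uphill that next step is.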